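Which bonds change in `COC[C:8]#[C:2][CH2:4][B:5](OC)OC.[CH2:3]=[O:6]>>COC[C:8](=[C:2]=[CH2:4])[CH2:3][O:6][B:5](OC)OC`, and how does this step stand within its class?

On the left, C4 is a methylene carbon that carries B5 and is joined to C2, one end of the triple bond; B5 bears two methoxy groups, and C8, the other end of the triple bond, bears a methoxymethyl group. That molecule is `COCC#CCB(OC)OC`, and its partner is formaldehyde, `[CH2:3]=[O:6]`, with C3 as the carbonyl carbon and O6 as the carbonyl oxygen.

The step drawn here, read from left to right, is a propargylboration of an aldehyde, in which the far end of the triple bond takes the carbonyl carbon over a ring of six.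

On the right stands one molecule, `[CH2:4]=[C:2]=[C:8](COC)[CH2:3][O:6][B:5](OC)OC`, an allene with C2 as its central carbon and C4 as its terminal methylene. C3 is now a methylene carbon between C8 and O6, and B5 bears three oxygen atoms and no carbon. Two bonds are new on the product side, C8-C3 and B5-O6, and C4-B5 is gone: B5 passes from C4 to O6. O6-C3 drops to a single bond, C2-C4 rises to a double bond, and C8-C2, triple on the left, is drawn double on the right.

Electronic energies in the gas phase are used throughout; each reaction energy is taken between the separate, relaxed molecules of the two sides; both levels are run on one set of geometries, from B3LYP-D3(BJ)/def2-SVP. This step's reaction energy reads -54.2 kcal/mol at B3LYP-D3(BJ)/def2-SVP and -49.6 kcal/mol at ωB97M-V/def2-TZVP, a shift of +4.6 kcal/mol. In this class, with 34 steps counted, the shift has a median of +3.8 kcal/mol, eight of ten from +2.9 kcal/mol to +4.7 kcal/mol; among those counted, this step lies inside that span. As to a further step of the class, add 3.8 kcal/mol to its reaction energy at B3LYP-D3(BJ)/def2-SVP to estimate the one at ωB97M-V/def2-TZVP, give or take 0.9 kcal/mol (how far that span reaches from its median); the margin is on the shift between the two levels alone, not on how accurate either level is. Worked on this step, -54.2 kcal/mol plus 3.8 kcal/mol makes -50.4 kcal/mol, against -49.6 kcal/mol at ωB97M-V/def2-TZVP; the two values lie 0.8 kcal/mol apart, inside the margin.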